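In `CC(C)(C)O[C@H:5]1[C:9](C)=[C:1](C)[C:7]1=O` one bond has to break, C7-C5, and no bond has to form. Read the ring off the drawing: C5 carries the tert-butoxy group and a hydrogen, C9 and C1 each carry a methyl group and share the ring's double bond, and C7 is the carbonyl carbon. The ring has four atoms, and C7 is joined to both C5 and C1. Cut C7-C5 and the ring is gone: an open chain remains, with the carbonyl carbon at one end and the carbon bearing the ether oxygen at the other. Drawn out, the step is `CC(C)(C)O[C@H:5]1[C:9](C)=[C:1](C)[C:7]1=O>>CC(C)(C)O/[CH:5]=[C:9](\C)[C:1](C)=[C:7]=O`.

The bond orders are of Wiberg's kind, in the IAO basis, at B3LYP-D3(BJ)/def2-SVP. On the way to the open chain, C1-C9 drops to a single bond, C7-C1 rises to a double bond and C9-C5 rises to a double bond. The carbonyl oxygen stays on C7, now in a ketene, and the tert-butoxy group stays on C5, now on an alkene carbon.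

The fork lies in that new alkene. It can come out in two forms, and the two products are `CC(=C=O)/C(C)=C/OC(C)(C)C`, the E-alkene, and `CC(=C=O)/C(C)=C\OC(C)(C)C`, the Z-alkene. The starting ring is the same and the broken bond is the same, and the two paths go by the name of the alkene they make. A chemist looking at these drawings has three plain questions. How stretched is the breaking bond at each transition state? How high is each barrier? And what separates each product from the starting ring in energy?

Take the E-alkene path up to its saddle point. The breaking bond is the thing to look at, and the optimised structure has C7-C5 measuring 2.11 Å at the E-alkene transition state. Now the other path gets the same look, and there the calculation has C7-C5 measuring 2.16 Å at the Z-alkene transition state. How far has each ring opening come at that point? The transition state is central in both paths.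

That leaves the heights. Energies are given in electronic energy at ωB97M-V/def2-TZVP//B3LYP-D3(BJ)/def2-SVP in the gas phase, unless something else is named, and a barrier is counted from the reactant at its lowest located minimum. Setting the two paths next to each other, from the E-alkene path to the Z-alkene path the barrier in electronic energy above the reactant at its lowest located minimum at ωB97M-V/def2-TZVP//B3LYP-D3(BJ)/def2-SVP in the gas phase goes up by 12.4 kcal/mol, from 27.4 kcal/mol to 39.8 kcal/mol. With both heights in hand, the E-alkene path is favoured over the Z-alkene path, of the paths computed.

Where do the two saddle points differ in the length on hand? Back at the breaking bond, C7-C5 at the Z-alkene transition state, 2.16 Å, is longer than that bond at the E-alkene transition state, 2.11 Å. Then comes the product end of each path, the third question: the reaction energy in electronic energy between the reactant and the product, each at its lowest located minimum at ωB97M-V/def2-TZVP//B3LYP-D3(BJ)/def2-SVP in the gas phase on the E-alkene path, 4.2 kcal/mol, and that on the Z-alkene path, 3.3 kcal/mol, are about the same. There is a second pair of barriers to set beside the first, and the barrier in electronic energy above the reactant at its lowest located minimum at B3LYP-D3(BJ)/def2-SVP in the gas phase on the Z-alkene path, 35.8 kcal/mol, is higher than that on the E-alkene path, 23.6 kcal/mol.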